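Look at what sits on the reacting atoms in `[N-:3]=[N+:7]=[O:4].CCO[C:6]1=[CH:2]CCC1>>CCO[C@@:6]12CCC[C@@H:2]1[N:3]=[N:7][O:4]2`. In the five-membered carbon ring, C6 carries the ethoxy group, and its neighbour C2, joined to it by the double bond, carries one hydrogen. In the other molecule you have a chain of three atoms: N3 at one end with the negative formal charge, N7 in the middle with the positive one, and O4 at the far end. Which end goes to which carbon? Read the product: O4 is bonded to C6, the carbon with the ethoxy group, and N3 is bonded to C2. So two bonds form, O4-C6 and N3-C2. C6-C2 drops to a single bond, and so does O4-N7. The step drawn here, read from left to right, is a 1,3-dipolar cycloaddition of nitrous oxide to an alkene.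

The saddle point and the minima on both sides were optimised at B3LYP-D3(BJ)/def2-SVP, and at that saddle point the reacting atoms form a ring of five atoms. Every other level you meet in this case is a single point on those geometries. What is still open? How high is the barrier at each level? And how far does each number lie from the one at the geometry's own level?

Here the level is B3LYP-D3(BJ)/def2-SVP in the gas phase, energies are told in electronic energy and a barrier is measured from the separated molecules, save where something else is named. The geometry's own level gives a 19.5 kcal/mol barrier at B3LYP-D3(BJ)/def2-SVP in the gas phase, in electronic energy, above the separated molecules. Now take the single points in turn. The first of them yields a 23.5 kcal/mol barrier at B3LYP/6-31G(d)//B3LYP-D3(BJ)/def2-SVP in the gas phase, in electronic energy, above the separated molecules. Next comes a 23.1 kcal/mol barrier at M06-2X/6-31G(d)//B3LYP-D3(BJ)/def2-SVP in the gas phase, in electronic energy, above the separated molecules. The third single point gives you a 24.6 kcal/mol barrier at ωB97X-D/def2-SVP//B3LYP-D3(BJ)/def2-SVP in the gas phase, in electronic energy, above the separated molecules. The last one yields a 25.9 kcal/mol barrier at ωB97M-V/def2-TZVP//B3LYP-D3(BJ)/def2-SVP in the gas phase, in electronic energy, above the separated molecules.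

What about the product side? Keep the same order of levels. You start from a reaction energy of -12.6 kcal/mol at B3LYP-D3(BJ)/def2-SVP in the gas phase, in electronic energy, between the separate, relaxed molecules of the two sides. Then comes a reaction energy of -11.3 kcal/mol at B3LYP/6-31G(d)//B3LYP-D3(BJ)/def2-SVP in the gas phase, in electronic energy, between the separate, relaxed molecules of the two sides. After that you read a reaction energy of -23.2 kcal/mol at M06-2X/6-31G(d)//B3LYP-D3(BJ)/def2-SVP in the gas phase, in electronic energy, between the separate, relaxed molecules of the two sides. The fourth entry is a reaction energy of -16.6 kcal/mol at ωB97X-D/def2-SVP//B3LYP-D3(BJ)/def2-SVP in the gas phase, in electronic energy, between the separate, relaxed molecules of the two sides. The fifth is a reaction energy of -17.9 kcal/mol at ωB97M-V/def2-TZVP//B3LYP-D3(BJ)/def2-SVP in the gas phase, in electronic energy, between the separate, relaxed molecules of the two sides.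

Back to the saddle point. How large is each gap? Set every barrier against the one at the geometry's own level, and go through the levels once more. From B3LYP-D3(BJ)/def2-SVP to B3LYP/6-31G(d)//B3LYP-D3(BJ)/def2-SVP the barrier, counted from the separated molecules, rises by 4.0 kcal/mol; both barriers are in electronic energy in the gas phase. For the second single point, from B3LYP-D3(BJ)/def2-SVP to M06-2X/6-31G(d)//B3LYP-D3(BJ)/def2-SVP the barrier, counted from the separated molecules, rises by 3.6 kcal/mol; both barriers are in electronic energy in the gas phase. For the third, from B3LYP-D3(BJ)/def2-SVP to ωB97X-D/def2-SVP//B3LYP-D3(BJ)/def2-SVP the barrier, counted from the separated molecules, rises by 5.1 kcal/mol; both barriers are in electronic energy in the gas phase. And for the last, from B3LYP-D3(BJ)/def2-SVP to ωB97M-V/def2-TZVP//B3LYP-D3(BJ)/def2-SVP the barrier, counted from the separated molecules, rises by 6.4 kcal/mol; both barriers are in electronic energy in the gas phase.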